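The bonds we have to make and break can be read off this drawing: `C/[N:9]=[C:4](C(F)F)/[CH:2]=[C:8](/C)[O:3][C:6](C)=O>>C[N:9](/[C:4](C(F)F)=[CH:2]\[C:8](C)=[O:3])[C:6](C)=O`. N9-C6 forms and O3-C6 breaks. The carbon C6 carries a methyl group and a carbonyl oxygen, and in the reactant it is bonded to O3. O3 in turn stands on C8, which also bears a methyl group. From C8 the chain runs through C2, which carries one hydrogen, to C4, which bears the difluoromethyl group, and on to N9, which bears a third methyl group. O3 and N9 are the two ends of a chain of five atoms, and C6 has to pass from one end to the other. The drawing also demands that C4-C2 rises to a double bond, C8-O3 rises to a double bond, N9-C4 drops to a single bond and C2-C8 drops to a single bond.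

As drawn, from left to right, this step is a 1,5-shift of an acyl group from oxygen to nitrogen.

We have three questions on the board. How high is the saddle point that takes C6 from O3 to N9? What becomes of that height as we pass from one kind of energy to the next? And from which minimum do we start the count?

First we agree on terms: energies are given in electronic energy at ωB97M-V/def2-TZVP//B3LYP-D3(BJ)/def2-SVP in the gas phase, unless something else is named, and a barrier is counted from the reactant at its lowest located minimum. For the saddle point of this step, the calculation gives a barrier in electronic energy above the reactant at its lowest located minimum at ωB97M-V/def2-TZVP//B3LYP-D3(BJ)/def2-SVP in the gas phase that comes to 9.1 kcal/mol.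

Now we walk along the kinds of energy, one at a time. Zero-point energy is the vibrational energy that a molecule keeps even in its lowest vibrational state. Once it enters, we write down a barrier in electronic energy with zero-point energy above the reactant at its lowest located minimum at ωB97M-V/def2-TZVP//B3LYP-D3(BJ)/def2-SVP in the gas phase that comes to 9.1 kcal/mol. Thermal terms come next. The board now carries a barrier in enthalpy above the reactant at its lowest located minimum at ωB97M-V/def2-TZVP//B3LYP-D3(BJ)/def2-SVP in the gas phase that comes to 8.4 kcal/mol. Then we treat every mode as harmonic and move on to the free energy. Here we have a barrier in free energy (harmonic, 1 atm) above the reactant at its lowest located minimum at ωB97M-V/def2-TZVP//B3LYP-D3(BJ)/def2-SVP in the gas phase that comes to 11.0 kcal/mol. The same move can also be written as a shift. Going from electronic energy to free energy (harmonic, 1 atm) at B3LYP-D3(BJ)/def2-SVP in the gas phase raises the barrier, counted from the reactant at its lowest located minimum, by 1.9 kcal/mol. The low modes are the next item. With their own treatment, the calculation arrives at a barrier in free energy (low modes after Grimme, 1 atm) above the reactant at its lowest located minimum at ωB97M-V/def2-TZVP//B3LYP-D3(BJ)/def2-SVP in the gas phase that comes to 10.3 kcal/mol. The standard state closes this list. Changing it, we reach a barrier in free energy (harmonic, 1 M) above the reactant at its lowest located minimum at ωB97M-V/def2-TZVP//B3LYP-D3(BJ)/def2-SVP in the gas phase that comes to 11.0 kcal/mol. Its counterpart for the low modes is a barrier in free energy (low modes after Grimme, 1 M) above the reactant at its lowest located minimum at ωB97M-V/def2-TZVP//B3LYP-D3(BJ)/def2-SVP in the gas phase that comes to 10.3 kcal/mol.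

That leaves the starting point. A single molecule reacts here. Following the path down from the saddle point toward the reactant side ends in a minimum of its own, and that minimum is a starting point in its own right. Seen from there, the saddle point has a barrier in electronic energy above the minimum at the reactant end of the path at ωB97M-V/def2-TZVP//B3LYP-D3(BJ)/def2-SVP in the gas phase that comes to 9.1 kcal/mol.

Where does the step lead? It ends at `C[C:8](=[O:3])/[CH:2]=[C:4](/C(F)F)[N:9](C)[C:6](C)=O`, where C6 is bonded to N9 and O3 is a carbonyl oxygen on C8. For the whole step the board holds a reaction energy in electronic energy between the minima at the two ends of the path at B3LYP-D3(BJ)/def2-SVP in the gas phase that comes to -12.7 kcal/mol. Beside it we place a reaction energy in electronic energy between the minima at the two ends of the path at ωB97M-V/def2-TZVP//B3LYP-D3(BJ)/def2-SVP in the gas phase that comes to -12.1 kcal/mol.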